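In `O=c1o[cH:4][cH:5][cH:9][c:8]1F.FC(F)(F)c1ccc([C:7]#[CH:1])cc1>>O=C1O[C@@H:4]2[CH:5]=[CH:9][C@@:8]1(F)[C:7](c1ccc(C(F)(F)F)cc1)=[CH:1]2`, which bonds have to be made and broken, and how high is the barrier of this step?

The step drawn here, read from left to right, is a Diels-Alder reaction of a 2-pyrone with an alkyne.

Two bonds have to be made: C8-C7 and C4-C1. No bond breaks outright in this step; the remaining changes are changes of bond order. Take the partners one at a time. The pyrone `O=c1o[cH:4][cH:5][cH:9][c:8]1F` is a six-membered ring of five carbons and one oxygen. Reading round it, the ring oxygen is joined to C4, then come C5, C9 and C8, and the carbonyl carbon completes the ring between C8 and the ring oxygen. C4, C5 and C9 each carry a hydrogen; C8 carries a fluorine. The alkyne `FC(F)(F)c1ccc([C:7]#[CH:1])cc1` is terminal: C1 carries a hydrogen, and C7 carries a benzene ring with a trifluoromethyl group in the para position.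

Now the bonds of the pyrone. C8-C9 and C5-C4 each drop to a single bond, and C9-C5 rises to a double bond. In the alkyne, C7-C1 drops from a triple bond to a double bond.

The product `O=C1O[C@@H:4]2[CH:5]=[CH:9][C@@:8]1(F)[C:7](c1ccc(C(F)(F)F)cc1)=[CH:1]2` is a bridged bicycle. Its new carbon ring runs through C4, C5, C9, C8, C7 and C1, and the ester link of carbonyl carbon and ring oxygen spans C8 and C4. C8 now bears the fluorine, the carbonyl carbon, C9 and C7; C4 bears its hydrogen, the ring oxygen, C5 and C1.

The geometries come from B3LYP-D3(BJ)/def2-SVP; the barriers, electronic energies in the gas phase, count from the separated molecules. -0.4 kcal/mol: by so much this step's barrier moves from M06-2X/def2-TZVP, 21.1 kcal/mol, to ωB97M-V/def2-TZVP, 20.7 kcal/mol. The 77 steps of its class computed alike show -0.6 kcal/mol in the median for that change, eight of ten between -0.9 kcal/mol and +0.1 kcal/mol: this step lies inside that span. A next step of this class computed alike: its barrier at M06-2X/def2-TZVP plus the class's median, give or take 0.7 kcal/mol, is what to expect at ωB97M-V/def2-TZVP: it held in eight of ten or more of these steps. This step's own sum, 20.5 kcal/mol, misses its barrier at ωB97M-V/def2-TZVP by 0.2 kcal/mol: within the allowance; without the median added the miss is 0.4 kcal/mol; this step is one of the 77 steps counted.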